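`C=C/[CH:5]=[C:3](c1cccc([N+](=O)[O-])c1)\[CH:8]=[CH:1]/[CH3:2]>>C=C[CH2:5]/[C:3](c1cccc([N+](=O)[O-])c1)=[CH:8]\[CH:1]=[CH2:2]`

`C=C/[CH:5]=[C:3](CC)\[CH:8]=[CH:1]/[CH3:2]>>C=C[CH2:5]/[C:3](CC)=[CH:8]\[CH:1]=[CH2:2]`

One class holds both reactions shown: taken from left to right as drawn, either one is a [1,5]-sigmatropic hydrogen shift.

The 3-nitrophenyl member and the ethyl member share an open chain of seven carbon atoms, and the same named atoms carry the change in each. On the left-hand side of either reaction, the chain runs from a vinyl group through C5 to C3, on to C8 and C1, and ends in C2, a methyl carbon that holds H2. C5 and C3 are joined by a double bond, and so are C8 and C1. On the right-hand side, the former H2 stands on C5, a methylene carbon between the vinyl group and C3, and C2 is a methylene end. The right-hand side has the H2-C5 bond, which the left-hand side lacks, and the H2-C2 bond is gone. C3-C5 drops to a single bond, as does C1-C8. C8-C3 rises to a double bond, and so does C2-C1.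

The one group that is changed stands on C3: the 3-nitrophenyl member carries there a benzene ring, joined through a ring carbon and bearing a nitro group at the meta position, and the ethyl member a two-carbon chain, joined through its methylene carbon. On both sides the group sits on an atom whose bonds change: on the left-hand side at one end of the C3-C5 double bond, on the right-hand side at one end of the C8-C3 double bond. C5, which bears the former H2 on the right-hand side, is a direct neighbour of C3. C2, which bears H2 on the left-hand side, lies three bonds from C3.

The structures of reactants and products were optimised once, in the gas phase, and both media use them; lower means more negative or less positive, and a lower member is named only where the two differ by more than 1.0 kcal/mol; right-hand side less left-hand side, taken between the reactant and the product, each at its lowest located minimum: that is either member's reaction energy; neither the kind of energy nor the level changes: each number is an electronic reaction energy at B3LYP-D3(BJ)/def2-SVP.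

The 3-nitrophenyl member's reaction energy in the gas phase amounts to 5.4 kcal/mol, the ethyl member's to 4.3 kcal/mol, so that the ethyl member lies 1.1 kcal/mol lower.

In a conductor-like polarizable continuum model of acetonitrile, 4.7 kcal/mol is computed as the reaction energy of the 3-nitrophenyl member, 3.9 kcal/mol as that of the ethyl member; the two differ by 0.8 kcal/mol: too close to call.

Run the ethyl member's reaction forwards and the 3-nitrophenyl member's backwards, on paper: the energy of that exchange is the ethyl member's reaction energy less the 3-nitrophenyl member's.

The shifts from the gas phase to the conductor-like model of acetonitrile are -0.7 kcal/mol (the 3-nitrophenyl member) and -0.4 kcal/mol (the ethyl member); with its sign, the difference is -1.1 kcal/mol before and -0.8 kcal/mol after the change, 0.3 kcal/mol apart.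

For this class the count runs over 146 pairs, which draw on 105 reactions: one reaction energy shifts by 0.4 kcal/mol and a pair's difference by 0.3 kcal/mol (median sizes); in eight pairs out of ten the difference changes by 0.7 kcal/mol at most; 81 pairs can be ranked in the gas phase, and in the conductor-like model of acetonitrile the ranking is unchanged in 62, reversed in none and lost, as too close, in 19; this pair was itself counted.

Looking ahead to the next pair of this class, estimate the difference in the conductor-like model of acetonitrile by the one in the gas phase; eight times out of ten the two lie within 0.7 kcal/mol; in 62 of the 81 ranked pairs the lower member stays the same; the 0.3 kcal/mol of a difference compares with 0.4 kcal/mol for a reaction energy on its own: larger, though not double; whether the continuum model is right in itself, these counts do not say.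

The rule, applied to this pair, misses by 0.3 kcal/mol, within the 0.7 kcal/mol allowed; the ethyl member lies lower in the gas phase, while in the conductor-like model of acetonitrile no lower member can be named.

How often such an estimate holds was counted on some computed cases of the class; for further cases it may hold less often.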